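The ring of atoms in which the bonds change has six members at the saddle point of this reaction: `[H]/[N:9]=[C:3](/C)N.N[CH2:7][CH2:1][NH2:2]>>C[C:3](N)([NH2:9])[CH2:7]N.[NH:2]=[CH2:1]`. A carbon-carbon bond forms, a hydrogen-nitrogen bond forms, a carbon-carbon bond breaks, a hydrogen-nitrogen bond breaks, a carbon-nitrogen single bond becomes a double bond and a carbon-nitrogen double bond becomes a single bond: this pattern the step shares with the other members of its class, steps that start from two molecules, all from a public data set, all recomputed at one level. For the class it counts which bonds change and which of them share an atom, nothing else in the molecules; no member has more than 10 non-hydrogen atoms. One reactant is acetamidine. Its amidine carbon, C3, carries a methyl group and an amino group and is double-bonded to N9, a nitrogen bearing one hydrogen. The other reactant is ethylenediamine, a chain of two methylene carbons, C7 and C1, with an amino group on each carbon. The nitrogen on C1 is N2, and H2 is one of its two hydrogens. Within the ring, the C7-C1 bond breaks and the C7-C3 bond forms, so the carbon skeleton of the diamine is cut and C7 passes to the amidine carbon. The N2-H2 bond breaks and the H2-N9 bond forms, which moves that hydrogen from one nitrogen to the other. C3-N9 drops to a single bond, and C1-N2 rises to a double bond. The step gives two molecules. In one, C3 has four single bonds, to its methyl group, its amino group, N9 as a second amino group and C7 with its own amino group. The other is methanimine, in which C1 is a methylene end and N2 bears one hydrogen. The two barriers told here count from the separated molecules; in this class two molecules meet at the saddle point; all at B3LYP-D3(BJ)/def2-SVP, geometries and harmonic frequencies too, as ideal gases at 298.15 K and 1 atm each. To the electronic barrier are added the changes in zero-point energy and thermal enthalpy and the entropy term, which is minus the temperature times the change in entropy. In electronic energy the barrier is 68.8 kcal/mol, in free energy 78.4 kcal/mol: this step's correction comes to +9.6 kcal/mol. +11.9 kcal/mol is the entropy term by itself: where two molecules moved and turned freely, one unit does so at the saddle point, and the rest has become vibration. +10.5 kcal/mol is the median correction over 91 of the class's steps, and +8.4 kcal/mol to +11.7 kcal/mol holds four in five of them; the step told here lies inside that range. To estimate a further step of this class, add 10.5 kcal/mol to its electronic barrier and expect to be within 2.1 kcal/mol, as for at least four in five counted steps. Applied here the rule yields 79.3 kcal/mol, the calculation 78.4 kcal/mol; that leaves 0.9 kcal/mol, which is inside the margin. B3LYP-D3(BJ)/def2-SVP puts this step's electronic barrier too low: on the same geometries ωB97M-V/def2-TZVP gives 83.1 kcal/mol.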